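Problem. Two small unsaturated molecules trade groups: `C=N[CH:3]=C.C=[C:9](C)[CH:4]=O>>C=[CH:9]C.C=N[C:3](=C)[CH:4]=O`. How high is the barrier, and which of the two bonds to the hydrogen H3, C3-H3 or C9-H3, is further along at the transition state? The energies are electronic energies at B3LYP-D3/TZVP in the gas phase, each side as the set optimised it, each molecule on its own: the energies and the saddle point come from the RGD1 data set, which assigned the saddle point to this reaction with a trained classifier and reports no path followed from it at a DFT level. Ours are the bond orders (Wiberg, IAO basis) and the IAO charges, at B3LYP-D3(BJ)/def2-SVP on the set's geometries.

Solution. Read the drawn structures. In `C=N[CH:3]=C` the carbon C3 carries H3, the nitrogen and a methylene end. In `C=[C:9](C)[CH:4]=O` the carbon C9 carries the aldehyde carbon C4, a methyl group and a methylene end. In the products, the former H3 sits on C9 and the aldehyde group sits on C3. C9-H3 forms and C4-C3 forms. C3-H3 breaks and C9-C4 breaks. The reacting atoms H3, C3, C4 and C9 make a ring of four atoms at the transition state.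

The forecaster reasoned that hydrogen and aldehyde carbon would both have to bridge the same pair of carbons in a tight four-centre arrangement. It reasoned that this kind of electron reshuffle is strongly disfavoured, so the barrier should be very high. The forecaster thought the substituents would give the exchange no strongly polarised form to lean on. The hydrogen was expected to sit roughly equidistant between its two carbons, with its old bond stretched appreciably. The new carbon-carbon bond was expected to remain long, since the forecaster pictured C4 as still bound to C9.

For the height of the climb the calculation finds an 80.7 kcal/mol barrier above the separate reactants. The blind forecast of 68.0 kcal/mol for the barrier came out 12.7 kcal/mol too low. The two sides of the equation differ by a reaction energy of 4.1 kcal/mol. The way back has a 76.7 kcal/mol reverse barrier above the separate products.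

Next, the shape of the four-atom ring. The optimised saddle point shows lengths of 1.38 Å for C9-H3 and 1.89 Å for C4-C3 and 1.48 Å for C3-H3 and 1.82 Å for C9-C4 at the transition state. On the new carbon-carbon contact: the forecast of 2.10 Å for C4-C3 came out 0.21 Å too long. The forecast of 1.35 Å for C3-H3 came out 0.13 Å too short, which counts as a hit.

What remains is how far the two bonds to H3 have changed. In bond-order terms, C3-H3 has made 73% of its change in bond order, and C9-H3 has made 34% of its change in bond order.

The answer: a barrier of 80.7 kcal/mol above the separate reactants at B3LYP-D3/TZVP; C3-H3 further along than C9-H3 at the transition state.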